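The bonds to be made and broken are named by the atom labels of the drawing: `Fc1cc(F)cc(-c2cn[c:7]([N:4]=[N+:9]=[N-:2])[n:8]c2)c1>>Fc1cc(F)cc(-c2cn[c:7]3[n:4][n:9][n:2][n:8]3c2)c1`. As drawn, from left to right, this step is an azide-tetrazole ring closure. N8-N2 is the one bond to be made, and no bond is drawn as broken. The reactant is a pyrimidine with two substituents: an azide group on C7 and, on the ring carbon opposite C7, a phenyl ring bearing two fluorine atoms. The azide chain runs from C7 through N4 and N9 to its end atom N2, with the formal positive charge on N9 and the formal negative charge on N2. N8 is a pyrimidine ring nitrogen next to the azide-bearing carbon, and it carries no substituent. The new bond joins the end of the chain to this ring nitrogen. The product is a bicycle made of the same atoms, a five-membered tetrazole ring fused to a six-membered pyrimidine ring, and it is drawn with no formal charge on any atom. Four of the five atoms of the tetrazole ring are nitrogen: the three azide nitrogens N4, N9 and N2, along with N8, and the fifth is C7. The two rings share C7 and N8. N8 becomes a bridgehead atom, and the bond to N2 is its third. C7-N4, a single bond in the reactant, gains double-bond character in the product. The class is one in which one molecule becomes another; both reaction energies are taken between the reactant and the product, each at its lowest located minimum, the reactant side's energy being taken off the product side's; everything here is at B3LYP-D3(BJ)/def2-SVP in the gas phase, the geometries and harmonic frequencies too; each species counts as an ideal gas at 1 atm, 298.15 K. In electronic energy the reaction energy is 6.9 kcal/mol, in free energy 8.8 kcal/mol: this step's correction comes to +1.9 kcal/mol. The number of molecules stays the same, so translation and nearly all rotation carry over: the entropy term alone comes to +1.8 kcal/mol; the rest of the correction, +0.1 kcal/mol, is zero-point energy and thermal enthalpy. Over all 14,077 computed steps in which one molecule becomes another, whatever their class, none larger than 26 non-hydrogen atoms, the corrections centre on a median of 0.0 kcal/mol, with four in five between -1.7 kcal/mol and +2.8 kcal/mol; where no class is known, nothing is added to the electronic reaction energy; keep a margin of 2.8 kcal/mol. For the 401 steps counted in this class alone the correction has a median of +2.2 kcal/mol and spans +1.9 kcal/mol to +2.7 kcal/mol in four cases of five; this step's own correction lies at the lower end of that range. The finer rule puts the reaction energy in free energy of a further step of the class at its electronic reaction energy plus 2.2 kcal/mol, margin 0.5 kcal/mol, that range's farthest reach from its median; it is the correction's spread that the margin measures: how accurate the reaction energy is at this level is another matter. Worked on this step, the rule by the count of molecules keeps 6.9 kcal/mol; computed: 8.8 kcal/mol; 1.9 kcal/mol apart, inside the count's margin of 2.8 kcal/mol. With the class known, 6.9 kcal/mol plus 2.2 kcal/mol comes to 9.1 kcal/mol, which leaves 0.3 kcal/mol to the computed 8.8 kcal/mol, inside the class's margin of 0.5 kcal/mol; of the two the class's rule lands nearer.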